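`CC(=O)[C:1](C)=[N+:8]=[N-:6].N#CC[C:4]#[CH:7]>>CC(=O)[C@@:1]1(C)[N:8]=[N:6][CH:7]=[C:4]1CC#N`

`CC(=O)[C:1](C)=[N+:8]=[N-:6].COC(=O)C[C:4]#[CH:7]>>COC(=O)C[C:4]1=[CH:7][N:6]=[N:8][C@:1]1(C)C(C)=O`

Each of the two reactions drawn here, read from left to right, is a 1,3-dipolar cycloaddition of a diazo compound to an alkyne.

The single change between the two structures lies in the group on C4 of the alkyne: the cyanomethyl member carries a methylene carbon bearing a cyano group, and the (methoxycarbonyl)methyl member carries a methylene carbon bearing a methyl ester group. The remainder of the two drawings is identical. The alkyne is terminal in both, with C4 bonded to the varied group and C7 bearing a hydrogen. The diazo compound is also common to both: its diazo carbon C1 bears a methyl group and an acetyl group and is bonded to the central nitrogen N8, which carries the formal positive charge, and N8 is bonded to the terminal nitrogen N6, which carries the formal negative charge. In both reactions, two bonds form, C1-C4 and N6-C7, and no bond breaks outright. C1-N8 drops to a single bond, and C4-C7 drops from a triple to a double bond. The varied group therefore sits on C4, an atom that gains a bond, and its cyano or ester carbon stands two bonds from C4. Each product is a neutral five-membered ring of C1, N8, N6, C7 and C4, with double bonds between N6 and N8 and between C4 and C7. Its C1 bears the methyl and acetyl groups.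

All barriers here come from one level, B3LYP-D3(BJ)/def2-SVP, in the gas phase; both members' barriers are counted from the separated molecules; a gap is called only where it is larger than 1.0 kcal/mol; no structure is optimised anew for the other kind of energy: geometries and harmonic frequencies are those of B3LYP-D3(BJ)/def2-SVP; the free energies are for 298.15 K, each molecule taken as an ideal gas at 1 atm; two freely moving molecules have become one body at the saddle point, which trades translation and rotation for vibration, and the free energy counts this trade where the electronic energy does not. The cyanomethyl member comes to a barrier of 11.1 kcal/mol in electronic energy, the (methoxycarbonyl)methyl member to one of 9.9 kcal/mol, a gap of 1.2 kcal/mol with the (methoxycarbonyl)methyl member as the lower. In free energy one finds a barrier of 25.7 kcal/mol for the cyanomethyl member and of 25.4 kcal/mol for the (methoxycarbonyl)methyl member; the gap, 0.3 kcal/mol, is too close to call. Going from electronic energy to free energy, the barrier of the cyanomethyl member moves by +14.6 kcal/mol, that of the (methoxycarbonyl)methyl member by +15.5 kcal/mol; the gap between the two, counted as the (methoxycarbonyl)methyl member's barrier less the cyanomethyl member's, changes from -1.2 kcal/mol to -0.3 kcal/mol, by 0.9 kcal/mol. With 327 pairs of 313 reactions of this class counted, 12.8 kcal/mol is the median size of a barrier's move and 0.6 kcal/mol that of a gap's; eight of ten gaps move by 1.1 kcal/mol or less; where the gap is called in electronic energy, in 226 pairs, the order holds in free energy in 196, turns in none and is too close to call in 30; this pair is one of those counted. As for a further pair of this class, the gap in electronic energy carries over to free energy as it is, within 1.1 kcal/mol in eight cases of ten; a barrier by itself moves by 12.8 kcal/mol in the median, at least twice as far as a gap (0.6 kcal/mol); none of these numbers says how accurate the harmonic treatment is. Here the gap moves by 0.9 kcal/mol, which is within the allowance of 1.1 kcal/mol; the order of the two is called in electronic energy and too close to call in free energy.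

How often such an estimate holds was counted on some computed cases of the class; for further cases it may hold less often.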